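You start with the bonds that have to be made and broken, and you read them off `CC[C:1]1=[CH:8][CH2:4][N:3]=[N:7][C@@H:5]1c1ccccc1>>CC/[C:1]([CH:8]=[CH2:4])=[CH:5]/c1ccccc1.[N:3]#[N:7]`: C4-N3 and C5-N7 are the two that break. The step drawn here, read from left to right, is a retro-Diels-Alder loss of dinitrogen from a 3,6-dihydropyridazine to a diene. What is the reactant, atom by atom? It is a ring of six members, and you can walk it as C1, C8, C4, N3, N7, C5 and back to C1. C1 carries the ethyl group and a double bond to C8, and C8 carries one hydrogen. C4 is a methylene carbon, joined to C8 and to N3. N3 and N7 are linked by a double bond. C5 stands between N7 and C1; it carries one hydrogen and the phenyl group, and it is the one stereocentre of the molecule. And what happens to the bonds that stay? No new connection is made here: every pair of atoms bonded on the right is bonded already on the left. Three of those pairs gain order. C4-C8 rises to a double bond, C1-C5 rises to a double bond, and N7-N3 rises to a triple bond. C8-C1 drops to a single bond. What do you have on the right? Two molecules: dinitrogen, from N3 and N7, and an open-chain diene with the double bonds C4-C8 and C1-C5 joined through C8-C1. Its methylene end is C4, C1 still carries the ethyl group, C5 still carries its hydrogen and the phenyl group, and the drawing puts the phenyl group trans to the ethyl group. The geometries come from B3LYP-D3(BJ)/def2-SVP; the barriers, electronic energies in the gas phase, count from the reactant at its lowest located minimum. This step's barrier is 10.3 kcal/mol at B3LYP-D3(BJ)/def2-SVP and 8.7 kcal/mol at B3LYP-D3(BJ)/def2-TZVP: it moves by -1.6 kcal/mol. The 326 steps of its class computed alike show -1.7 kcal/mol in the median for that change, eight of ten between -2.0 kcal/mol and -1.2 kcal/mol: this step lies inside that span. A next step of this class computed alike: its barrier at B3LYP-D3(BJ)/def2-SVP plus the class's median, give or take 0.5 kcal/mol, is what to expect at B3LYP-D3(BJ)/def2-TZVP: it held in eight of ten or more of these steps. On this step itself 10.3 kcal/mol with the median added gives 8.6 kcal/mol, 0.1 kcal/mol from the 8.7 kcal/mol at B3LYP-D3(BJ)/def2-TZVP: within that allowance.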